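Let us start with what stands on the board. The reactant `NC(N)(C[CH:2]=O)[CH:1]=[O:9]` carries two aldehyde groups. One of them, C1 with its oxygen O9, sits directly on the quaternary carbon that bears the two amino groups. The other, C2 with its hydrogen H2, is one methylene group further out from that same carbon. The product `NC1(N)C[C:2](=O)[O:9][CH2:1]1` is a lactone with a ring of five atoms as drawn, and the two amino groups still sit on the same carbon.

Which bonds have to change to get from one drawing to the other? O9 attaches to the other carbonyl carbon, so C2-O9 forms. The aldehyde hydrogen leaves its carbon, so C2-H2 breaks, and it arrives on the neighbouring aldehyde carbon, so C1-H2 forms. C1-O9 drops to a single bond. At the saddle point the reacting atoms C1, O9, C2 and H2 form a ring of four atoms. All of this happens in the same step.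

We hold one set of structures, the saddle point and the minima on both sides, optimised at B3LYP-D3(BJ)/def2-SVP; each other level is a single point on them. How high is the climb here, and what does each of the other levels make of it? A word on our conventions: unless something else is named, an energy here is an electronic energy at B3LYP-D3(BJ)/def2-SVP in the gas phase, and a barrier is counted from the minimum at the reactant end of the path.

For the barriers we write the whole row across the board: with the saddle point and the minima on both sides kept as optimised at B3LYP-D3(BJ)/def2-SVP, the barrier in electronic energy above the minimum at the reactant end of the path in the gas phase comes to 55.2 kcal/mol at B3LYP-D3(BJ)/def2-SVP, 55.6 kcal/mol at B3LYP/def2-SVP, 57.2 kcal/mol at M06-2X/def2-TZVP and 54.8 kcal/mol at ωB97M-V/def2-TZVP.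

The reaction energies get a corner of their own. At the level of the optimisation the calculation has a reaction energy in electronic energy between the minima at the two ends of the path at B3LYP-D3(BJ)/def2-SVP in the gas phase that comes to -23.6 kcal/mol. Next on the board stands a reaction energy in electronic energy between the minima at the two ends of the path at B3LYP/def2-SVP//B3LYP-D3(BJ)/def2-SVP in the gas phase that comes to -23.6 kcal/mol. Below it we note a reaction energy in electronic energy between the minima at the two ends of the path at M06-2X/def2-TZVP//B3LYP-D3(BJ)/def2-SVP in the gas phase that comes to -25.5 kcal/mol. The remaining entry is a reaction energy in electronic energy between the minima at the two ends of the path at ωB97M-V/def2-TZVP//B3LYP-D3(BJ)/def2-SVP in the gas phase that comes to -25.3 kcal/mol.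

Now the shifts of the barrier against the level of the geometries, in the same order of levels. To begin, going from B3LYP-D3(BJ)/def2-SVP to B3LYP/def2-SVP//B3LYP-D3(BJ)/def2-SVP, in electronic energy in the gas phase, moves the barrier, counted from the minimum at the reactant end of the path, by 0.4 kcal/mol, which counts as about the same. Then, going from B3LYP-D3(BJ)/def2-SVP to M06-2X/def2-TZVP//B3LYP-D3(BJ)/def2-SVP, in electronic energy in the gas phase, raises the barrier, counted from the minimum at the reactant end of the path, by 2.0 kcal/mol. And to close the row, going from B3LYP-D3(BJ)/def2-SVP to ωB97M-V/def2-TZVP//B3LYP-D3(BJ)/def2-SVP, in electronic energy in the gas phase, moves the barrier, counted from the minimum at the reactant end of the path, by 0.4 kcal/mol, which counts as about the same.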